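Looking at what has to be made and broken in `CO[C:5](=[CH2:1])[CH-:8][N+:2](c1ccc(C)cc1)=[CH2:3]>>CO[C:5]1=[CH:8][N:2](c2ccc(C)cc2)[CH2:3][CH2:1]1`, the one new bond is C3-C1, and no bond is lost outright. C3 is the methylene end of the double bond to the positive nitrogen N2. C1 is the methylene end of the double bond to C5, the carbon that carries the methoxy group. C8 stands between C5 and N2 and bears the formal negative charge in the drawing, so the chain C1, C5, C8, N2, C3 is open at both ends, and those two ends are the atoms that have to meet. In the product, N2-C3 drops to a single bond and C5-C1 drops to a single bond, while C8-C5 rises to a double bond. The formal charges are gone: the product is a neutral five-membered ring, with the methylphenyl group on the nitrogen and the methoxy group on C5. As drawn, from left to right, this step is a 1,5-electrocyclisation of a C-vinyl azomethine ylide.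

Someone who plans reactions and reads a computed barrier has plain questions. How high is the barrier for joining C3 and C1? How far does that figure differ from one level of theory to the next, and how far does the reaction energy differ? The saddle point and the minima on both sides were optimised at B3LYP-D3(BJ)/def2-SVP, and every other level named below is a single point on those geometries. Here the level is B3LYP-D3(BJ)/def2-SVP in the gas phase, energies are told in electronic energy and a barrier is measured from the reactant at its lowest located minimum, save where something else is named.

Take the shifts ahead of the barriers, and take the levels in the order their names suggest. With the same basis set and the dispersion label gone from the name, going from B3LYP-D3(BJ)/def2-SVP to B3LYP/def2-SVP//B3LYP-D3(BJ)/def2-SVP, in electronic energy in the gas phase, raises the barrier, counted from the reactant at its lowest located minimum, by 1.2 kcal/mol. With the basis set swapped, going from B3LYP-D3(BJ)/def2-SVP to B3LYP-D3(BJ)/6-31G(d)//B3LYP-D3(BJ)/def2-SVP, in electronic energy in the gas phase, lowers the barrier, counted from the reactant at its lowest located minimum, by 1.2 kcal/mol. With a second swap of basis set, going from B3LYP-D3(BJ)/def2-SVP to B3LYP-D3(BJ)/def2-TZVP//B3LYP-D3(BJ)/def2-SVP, in electronic energy in the gas phase, moves the barrier, counted from the reactant at its lowest located minimum, by 0.3 kcal/mol: the two values count as about the same. Two levels remain, each with its own functional and its own basis set. Taking the one of them, going from B3LYP-D3(BJ)/def2-SVP to M06-2X/6-31G(d)//B3LYP-D3(BJ)/def2-SVP, in electronic energy in the gas phase, moves the barrier, counted from the reactant at its lowest located minimum, by 0.9 kcal/mol: the two values count as about the same. And for the last of them, going from B3LYP-D3(BJ)/def2-SVP to ωB97X-D/6-311+G(d,p)//B3LYP-D3(BJ)/def2-SVP, in electronic energy in the gas phase, moves the barrier, counted from the reactant at its lowest located minimum, by 0.2 kcal/mol: the two values count as about the same.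

Set in that same order, with the geometry's own level at the head, the barrier in electronic energy above the reactant at its lowest located minimum in the gas phase, always with the saddle point and the minima on both sides as optimised at B3LYP-D3(BJ)/def2-SVP, comes to 10.3 kcal/mol at B3LYP-D3(BJ)/def2-SVP, 11.5 kcal/mol at B3LYP/def2-SVP, 9.1 kcal/mol at B3LYP-D3(BJ)/6-31G(d), 10.6 kcal/mol at B3LYP-D3(BJ)/def2-TZVP, 9.4 kcal/mol at M06-2X/6-31G(d) and 10.1 kcal/mol at ωB97X-D/6-311+G(d,p).

Now the reaction energies, from `C=C([CH-][N+](=C)c1ccc(C)cc1)OC` to `COC1=CN(c2ccc(C)cc2)CC1`, in the same order of levels. Heading the line stands a -40.7 kcal/mol reaction energy at B3LYP-D3(BJ)/def2-SVP in the gas phase, in electronic energy, between the reactant and the product, each at its lowest located minimum. Next comes a -40.6 kcal/mol reaction energy at B3LYP/def2-SVP//B3LYP-D3(BJ)/def2-SVP in the gas phase, in electronic energy, between the reactant and the product, each at its lowest located minimum. The two swaps of basis set give a -41.7 kcal/mol reaction energy at B3LYP-D3(BJ)/6-31G(d)//B3LYP-D3(BJ)/def2-SVP in the gas phase, in electronic energy, between the reactant and the product, each at its lowest located minimum, and then a -37.6 kcal/mol reaction energy at B3LYP-D3(BJ)/def2-TZVP//B3LYP-D3(BJ)/def2-SVP in the gas phase, in electronic energy, between the reactant and the product, each at its lowest located minimum. The two remaining levels give a -47.0 kcal/mol reaction energy at M06-2X/6-31G(d)//B3LYP-D3(BJ)/def2-SVP in the gas phase, in electronic energy, between the reactant and the product, each at its lowest located minimum, and then a -45.7 kcal/mol reaction energy at ωB97X-D/6-311+G(d,p)//B3LYP-D3(BJ)/def2-SVP in the gas phase, in electronic energy, between the reactant and the product, each at its lowest located minimum.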